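`Clc1ccc([C:6]#[N+:1][S-:4])cc1.C[Se][CH:7]=[CH2:8]>>C[Se][C@H:7]1[S:4][N:1]=[C:6](c2ccc(Cl)cc2)[CH2:8]1`

`Clc1ccc([C:6]#[N+:1][S-:4])cc1.CS[CH:7]=[CH2:8]>>CS[C@@H:7]1[S:4][N:1]=[C:6](c2ccc(Cl)cc2)[CH2:8]1`

Each of the two reactions drawn here, read from left to right, is a 1,3-dipolar cycloaddition of a nitrile sulfide to an alkene.

In both members the same nitrile sulfide, `[S-:4][N+:1]#[C:6]c1ccc(Cl)cc1`, reacts: C6 carries a phenyl ring with chlorine para to it and is triple-bonded to N1, which bears a formal positive charge, and N1 is bonded to S4, which bears a formal negative charge. Its partner is a vinyl sulfide in the methylthio member, `[CH2:8]=[CH:7]SC`, and a vinyl selenide in the methylseleno member, `[CH2:8]=[CH:7][Se]C`. In each partner C8 is the terminal methylene end of the alkene, and C7 carries one hydrogen and the group that varies. Two bonds form in each reaction, C6-C8 and S4-C7, and the drawing shows no bond that breaks. C8-C7 drops to a single bond, and C6-N1 drops to a double bond. The one change between the members is the group on C7, methylseleno in one and methylthio in the other. It sits directly on a reacting atom: C7 is one end of the new bond S4-C7. The products are `C[Se][C@@H]1CC(c2ccc(Cl)cc2)=NS1` and `CS[C@H]1CC(c2ccc(Cl)cc2)=NS1`. Each holds a five-membered ring of one sulfur, one nitrogen and three carbon atoms.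

For either member a barrier is the height above the separated molecules; all barriers here are electronic energies in the gas phase; no structure is optimised anew for either level: the geometries are those of B3LYP-D3(BJ)/def2-SVP; which barrier is the lower is said only for gaps over 1.0 kcal/mol. At M06-2X/def2-TZVP one finds a barrier of 10.2 kcal/mol for the methylseleno member and of 8.1 kcal/mol for the methylthio member: the two lie 2.1 kcal/mol apart, and the methylthio member has the lower barrier. The methylseleno member comes to a barrier of 8.9 kcal/mol at ωB97M-V/def2-TZVP, the methylthio member to one of 7.2 kcal/mol; the methylthio member's is the lower by 1.7 kcal/mol. The methylseleno member's barrier moves by -1.3 kcal/mol from M06-2X/def2-TZVP to ωB97M-V/def2-TZVP, the methylthio member's by -0.9 kcal/mol; with its sign, as the methylthio member's barrier less the methylseleno member's, the gap reads -2.1 kcal/mol and then -1.7 kcal/mol: a move of 0.4 kcal/mol. With 1,039 pairs of 586 reactions of this class counted, the median size of a barrier's move is 1.3 kcal/mol, that of a gap's move 0.3 kcal/mol; 0.5 kcal/mol or less holds for eight of ten gaps; among the 696 pairs with a called gap at M06-2X/def2-TZVP the order is the same at ωB97M-V/def2-TZVP for 641, the other way round for none and too close to call for 55; the count holds this pair too. When a further pair of the class is taken up, the gap at ωB97M-V/def2-TZVP is usually found within 0.5 kcal/mol of the gap at M06-2X/def2-TZVP; a single barrier is another matter: its median move, 1.3 kcal/mol, is at least twice the gap's, 0.3 kcal/mol; the 0.5 kcal/mol comes from the spread of the gaps' moves and holds nothing of the error of either level. Worked on this pair: a move of 0.4 kcal/mol, within the 0.5 kcal/mol that eight of ten keep; the pair's order holds: the methylthio member has the lower barrier at M06-2X/def2-TZVP and at ωB97M-V/def2-TZVP.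

How often such an estimate holds was counted on some computed cases of the class; for further cases it may hold less often.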